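In both reactions a ring bearing a sulfur on a carbon next to its nitrogen meets one molecule of water, and the same four bonds change. The two ring partners are `Clc1cccc(=[S:9])[nH:1]1` and `CC(C)(C)c1cccc(=[S:9])[nH:1]1`, the water is `[OH2:8]`, and for the chloro member the step is drawn as `Clc1cccc(=[S:9])[nH:1]1.[OH2:8]>>Clc1cccc([SH:9])[n:1]1.[OH2:8]`. Reading the labels across the arrow, O8 takes up H1 from N1: H1-O8 forms and H1-N1 breaks. H8 passes from O8 to the sulfur: O8-H8 breaks and S9-H8 forms. The ring nitrogen ends up bare of hydrogen, and the sulfur ends up carrying one.

One group differs. The chloro member has a chlorine atom and the tert-butyl member a tert-butyl group, each on the ring carbon bonded to N1. That carbon keeps all its bonds, and it stands next to N1, which gives up H1. S9 sits on the other ring carbon bonded to N1. Two questions are open. What does the exchange of this group do to the barrier? And does it reach only the bonds at N1, or the bonds at the sulfur end as well?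

What follows is electronic energy at ωB97M-V/def2-TZVP on geometries from B3LYP-D3(BJ)/ma-def2-SVP (with p functions on hydrogen) in a conductor-like polarizable continuum model of water, with each barrier counted from the separated molecules, wherever nothing else is named; the geometries were optimised in that medium too. In the calculation, from the chloro member to the tert-butyl member the barrier in electronic energy above the separated molecules at ωB97M-V/def2-TZVP//B3LYP-D3(BJ)/ma-def2-SVP (with p functions on hydrogen) in a conductor-like polarizable continuum model of water goes up by 5.0 kcal/mol, from 8.4 kcal/mol to 13.4 kcal/mol.

Now to the two transition states, one bond at a time. The bond orders are of Wiberg's kind, in the IAO basis, at B3LYP-D3(BJ)/ma-def2-SVP (with p functions on hydrogen). N1 is the reacting atom beside the group, and the question there is how far H1-N1 has come. The share of its change in bond order that H1-N1 has made at the transition state of the chloro member, 80%, is larger than that at the transition state of the tert-butyl member, 74%. What of H1-O8, the other bond at H1? The two members are about the same in the mean share of their change in bond order that the four forming and breaking bonds have made and the share of its change in bond order that H1-O8 has made, all at the transition state. Within each member, at the transition state of the chloro member, H1-N1 and H1-O8 are about equally far along, and H1-N1 and H1-O8 are about equally far along at the transition state of the tert-butyl member.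

The sulfur end comes next, where H8 is in transit. The share of its change in bond order that S9-H8 has made at the transition state of the chloro member, 42%, is smaller than that at the transition state of the tert-butyl member, 49%. On the oxygen side of H8, the share of its change in bond order that O8-H8 has made at the transition state of the chloro member, 41%, is smaller than that at the transition state of the tert-butyl member, 48%. How do these two bonds stand to the pair at H1 within each member? H1-N1 is further along than S9-H8 at the transition state of the chloro member, and at the transition state of the tert-butyl member, S9-H8 is less advanced than H1-N1. Setting H1-O8 beside O8-H8, H1-O8 is further along than O8-H8 at the transition state of the chloro member, and at the transition state of the tert-butyl member, O8-H8 is less advanced than H1-O8.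

How evenly do the four bonds change? The synchronicity at the transition state of the tert-butyl member, 0.86, is larger than that at the transition state of the chloro member, 0.79. As for the place of the saddle point on the path, the transition state is late in both members.

Where does the step end? The reaction energy in electronic energy between the separate, relaxed molecules of the two sides at ωB97M-V/def2-TZVP//B3LYP-D3(BJ)/ma-def2-SVP (with p functions on hydrogen) in a conductor-like polarizable continuum model of water for the chloro member, 1.3 kcal/mol, is lower than that for the tert-butyl member, 7.6 kcal/mol.

For comparison with the opening difference, the barrier in electronic energy above the separated molecules at B3LYP-D3(BJ)/ma-def2-SVP (with p functions on hydrogen) in a conductor-like polarizable continuum model of water for the chloro member, 7.0 kcal/mol, is lower than that for the tert-butyl member, 12.7 kcal/mol.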